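`[H]/N=[C:7]1/CCC[CH2:5][O:9]1`

Start with the ring in which the bonds change: at the saddle point of this step the reacting atoms C7, O9, C5 and H5 form a ring of four atoms, and you can pick out each of them in the drawn reaction, `[H]/N=[C:7]1/CCC[CH2:5][O:9]1>>[H]/N=[CH:7]/CCC[CH:5]=[O:9]`. The class of this step gathers steps that start from one molecule, drawn from two public data sets and recomputed at one level, in each of which, as here, a carbon-hydrogen bond forms, a carbon-hydrogen bond breaks, a carbon-oxygen bond breaks and a carbon-oxygen single bond becomes a double bond. The sorting looks at the changing bonds and at which of them share an atom, at nothing beyond in the molecule; the members hold up to 9 non-hydrogen atoms.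

What do you have at the start? The reactant is a six-membered ring of five carbons and one oxygen. O9 is the ring oxygen, and it joins C7 to C5. C7 carries no hydrogen; it has a double bond to a nitrogen outside the ring, and that nitrogen bears one hydrogen. C5 is a methylene carbon, and H5 is one of its two hydrogens. Three further methylene groups complete the ring from C5 round to C7. Which bonds change? Take H5: C5-H5 breaks and C7-H5 forms. Now take O9: C7-O9 breaks, which opens the six-membered ring, and C5-O9 rises to a double bond. What do you find in the product? You find an open chain with three methylene groups between two new functions: C5 is an aldehyde carbon with one hydrogen and O9 as its carbonyl oxygen, and C7 is an imine carbon bearing the former H5.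

In this class one molecule passes through the saddle point; its barriers here are measured from the minimum at the reactant end of the path, at B3LYP-D3(BJ)/def2-SVP, on that level's own geometries and harmonic frequencies, the gas ideal at 1 atm, 298.15 K. A free energy of activation holds more than the electronic barrier: the changes in zero-point energy and thermal enthalpy, and the entropy change times minus the temperature. This step's barrier is 83.1 kcal/mol in electronic energy and 77.8 kcal/mol in free energy: a correction of -5.3 kcal/mol. By itself the entropy term is -0.1 kcal/mol: on one molecule's way to the saddle point, translation and nearly all rotation stay as they were. 63 of this class's steps give a median correction of -4.1 kcal/mol; their middle four fifths span -5.7 kcal/mol to -2.8 kcal/mol; the step told here lies inside that range. To estimate a further step of this class, take 4.1 kcal/mol off its electronic barrier and expect to be within 1.6 kcal/mol, as for at least four in five counted steps. Here: 83.1 kcal/mol less 4.1 kcal/mol leaves 79.0 kcal/mol, against 77.8 kcal/mol computed: 1.2 kcal/mol apart, inside the margin.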